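What did the forecaster have on its board? It saw the structures, the bonds that change, the level and the medium, and it saw no number of the calculation. We begin where it began, with the drawing: `Cl/[CH:5]=[CH:2]/[CH:1]=[CH:8]/COC[CH:4]=[CH2:3]>>Cl[C@H:5]1[CH2:3][C@@H:4]2COC[C@H:8]2[CH:1]=[CH:2]1`.

As drawn, from left to right, this step is an intramolecular Diels-Alder reaction.

Let us read along the chain. Chlorine sits on C5, C5 is doubly bonded to C2, C2 is joined to C1, and C1 is doubly bonded to C8. From C8 a tether of three atoms runs through a methylene, the ether oxygen and a second methylene to C4, and C4 is doubly bonded to the terminal C3. Two bonds form, C8-C4 and C5-C3. C1-C2 rises to a double bond, while C8-C1, C2-C5 and C4-C3 each drop to a single bond. The product has a six-membered carbon ring bearing the chlorine, fused to a five-membered ring that holds the ether oxygen.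

Now the reasoning from those structures. The forecaster reasoned that neither partner carried strong electronic activation. It judged the chlorine a mild perturbation and the vinyl group a plain alkene without a conjugating acceptor. The barrier should then look like that of an unactivated step, somewhat raised by bending the short tether into the trans arrangement. It expected no great help from polar matching.

On the two new bonds, the forecaster reasoned that the tether would pull C8 and C4 toward each other, so C8-C4 should be the shorter one. It expected C5-C3 to be noticeably longer, since C5 carried the chlorine. The forecaster pictured both bonds still distant from their final lengths, with the carbon skeleton only partly pyramidalized. It concluded that the transition state would be central.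

We turn to the calculation. Every energy we write from here on carries one convention: unless something else is named, barriers are counted from the minimum at the reactant end of the path and given in electronic energy, in the gas phase, at ωB97M-V/def2-TZVP//B3LYP-D3(BJ)/def2-SVP. The climb comes out as a 21.8 kcal/mol barrier above the minimum at the reactant end of the path, in electronic energy at ωB97M-V/def2-TZVP//B3LYP-D3(BJ)/def2-SVP in the gas phase. The blind forecast of 27.0 kcal/mol for the barrier in electronic energy above the minimum at the reactant end of the path at ωB97M-V/def2-TZVP//B3LYP-D3(BJ)/def2-SVP in the gas phase lies 5.2 kcal/mol over the calculated value. For the whole step, the calculation has a -42.5 kcal/mol reaction energy between the minima at the two ends of the path, in electronic energy at ωB97M-V/def2-TZVP//B3LYP-D3(BJ)/def2-SVP in the gas phase.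

Now the geometry of the saddle point, one new bond at a time. The optimised structure has C8-C4 measuring 2.17 Å at the transition state. The forecast of 2.14 Å for C8-C4 is 0.03 Å shorter than the calculated value and counts as a hit. Next we write down C5-C3 measuring 2.31 Å. The forecast of 2.32 Å for C5-C3 is 0.01 Å longer than the calculated value and counts as a hit. Side by side on the board, C8-C4 at the transition state, 2.17 Å, is shorter than C5-C3, 2.31 Å. For scale, the finished rings hold C8-C4 measuring 1.53 Å at the product end of the path and C5-C3 measuring 1.54 Å.

Lengths are one measure, and we want a second one, which needs a convention of its own: the charges are IAO charges and the bond orders are of Wiberg's kind, in the IAO basis, at B3LYP-D3(BJ)/def2-SVP. The reacting carbons at the ends of the new bonds come first in our notes. For C8 the calculation places -0.15 e on C8 at the reactant end of the path beside -0.12 e on C8 at the transition state. For C3 we note -0.30 e on C3 at the reactant end of the path beside -0.29 e on C3 at the transition state.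

Then the bonds themselves. The saddle point shows C8-C4 with a bond order of 0.35 and C5-C3 with a bond order of 0.34. Among the old double bonds it carries C8-C1 with a bond order of 1.46, C2-C5 with a bond order of 1.49 and C4-C3 with a bond order of 1.52. Between the two diene double bonds sits C1-C2 with a bond order of 1.38.

Now we put these on a common scale. C8-C4 stands at 36% of its change in bond order, and C5-C3 stands at 34% of its change in bond order. The two forming bonds have made 35% of their change in bond order on average. At the transition state, C8-C4 and C5-C3 are about equally far along. Along the path the bonds change in one stage.

On the position of the saddle point along the path: the blind forecast that the transition state would be central does not hold: the saddle point is early.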